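`N#Cc1ccc(/[CH:7]=[CH:1]/[O:8][CH2:9][CH:6]=[CH2:2])cc1`

C7-C2 has to be made and O8-C9 has to be broken in `N#Cc1ccc(/[CH:7]=[CH:1]/[O:8][CH2:9][CH:6]=[CH2:2])cc1>>N#Cc1ccc([C@H:7]([CH2:2][CH:6]=[CH2:9])[CH:1]=[O:8])cc1`. One bond forms and one breaks. No atom joins or leaves, so the reactant and the product are isomers.

Where do these atoms sit in the reactant? C7 and C1 are the two carbons of a double bond. C7 carries the aryl ring with the cyano group at its para position, and C1 carries O8. O8 links C1 to C9, a methylene carbon, and C9 is joined to C6, which is doubly bonded to the terminal methylene carbon C2. Read along the chain, the atoms run C7, C1, O8, C9, C6, C2, with a double bond at each of its two ends.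

What does the new bond do to that chain? C7 and C2 are its two ends, so C7-C2 closes the chain into a loop. O8-C9 breaks on the opposite side of that loop and opens it again. The other bonds along the chain change as well: C1-O8 rises to a double bond, C9-C6 rises to a double bond, C7-C1 drops to a single bond and C6-C2 drops to a single bond.

What comes out? In the product, C1 and O8 are the carbon and oxygen of an aldehyde group. C7 is a stereocentre bearing a hydrogen, the aryl ring, C1 and C2. C2 is a methylene carbon joined to C6, and C6 is doubly bonded to C9, which is the terminal methylene carbon here.

What shape does the passage take? At the saddle point the reacting atoms form a ring of six atoms, in a chair. No bond of the aryl ring or the cyano group changes in this step.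

No structure was relaxed in a solvent: each number there rests on single points at the gas-phase geometries and is set against the gas phase; energies are electronic, at B3LYP-D3(BJ)/def2-SVP, the barrier counted from the minimum at the reactant end of the path; 0.5 kcal/mol or less counts as about the same.

The calculation gives the rearrangement a barrier of 26.1 kcal/mol in the gas phase.

The conductor-like model lowers the barrier by 0.8 kcal/mol in acetonitrile and lowers it by 0.4 kcal/mol in toluene: the second counts as about the same as in the gas phase.

SMD lowers the barrier by 0.4 kcal/mol in acetonitrile and lowers it by 0.1 kcal/mol in toluene: both count as about the same as in the gas phase.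

Which of the two continuum models is used, the conductor-like one or SMD, moves the barrier by no more than 0.5 kcal/mol for either solvent.

The charges are IAO charges.

The labelled atoms are, as drawn, C7, C1, O8, C9, C6 and C2: at them C7-C2 forms, O8-C9 breaks, C1-O8 and C9-C6 rise to double bonds, and C7-C1 and C6-C2 drop to single bonds.

Signs aside, the labelled atoms bear 0.18 e more charge at the transition state than at the reactant end of the path.

Take 100 steps computed alike whose labelled atoms bear over 0.10 e more charge, signs aside, at the transition state: acetonitrile in the conductor-like model lowers the barrier in 64 of them, leaves it about the same in 20 and raises it in 16; this step is among the 64 with the lower barrier; in SMD acetonitrile leaves this step's barrier about the same.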